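The starting structure is `COC(OC)/C(C)=[C:6]1/[CH2:7][C:8](=O)[O:9]1`. Its ring has four atoms, three carbons and one oxygen. C6 carries the ring oxygen O9 and an exocyclic double bond to a carbon that bears a methyl group and a carbon with two methoxy groups. C7 is a methylene group between C6 and C8. C8 is a carbonyl carbon joined to O9, which closes the ring.

On either path two ring bonds break, and they lie across the ring from each other. One path is the loss of carbon dioxide, `COC(OC)/C(C)=[C:6]1/[CH2:7][C:8](=O)[O:9]1>>COC(OC)C(C)=[C:6]=[CH2:7].O=[C:8]=[O:9]`. Here C7-C8 and O9-C6 break. C7-C6 rises to a double bond in the allene, and C8-O9 rises to a double bond as C8 leaves with both oxygens as carbon dioxide. The other path is the loss of a ketene, `COC(OC)/C(C)=[C:6]1/[CH2:7][C:8](=O)[O:9]1>>COC(OC)C(C)=[C:6]=[O:9].O=[C:8]=[CH2:7]`. Here C7-C6 and C8-O9 break. C7-C8 rises to a double bond in the parent ketene, and O9-C6 rises to a double bond in a substituted ketene that keeps the methyl group and the two methoxy groups.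

The forecaster reasoned that the difference between the fragments would dominate. It reasoned that carbon dioxide would be exceptionally stable and would pull its transition state down strongly. The forecaster argued that neither ketene fragment would recover much stability. It assumed that opening the ring would bring the ketene path no compensating advantage. The forecaster thought that C8-O9 would be a strong acyl-oxygen bond to break. The forecaster expected that this pull would carry through to the barrier and that the loss of carbon dioxide path would have the lower barrier. The forecaster also guessed the size of the gap between the two barriers.

Barriers are counted from the reactant at its lowest located minimum; unless something else is named they are given in electronic energy, in the gas phase, at ωB97M-V/def2-TZVP//B3LYP-D3(BJ)/def2-SVP. On the order of the two paths: the blind forecast that the loss of carbon dioxide path would have the lower barrier holds: the barrier in electronic energy above the reactant at its lowest located minimum at ωB97M-V/def2-TZVP//B3LYP-D3(BJ)/def2-SVP in the gas phase on the loss of a ketene path, 53.1 kcal/mol, is higher than that on the loss of carbon dioxide path, 51.3 kcal/mol. The blind forecast of 10.0 kcal/mol for the gap by which the loss of carbon dioxide path would lie below the other, both barriers taken in electronic energy above the reactant at its lowest located minimum at ωB97M-V/def2-TZVP//B3LYP-D3(BJ)/def2-SVP in the gas phase, came out 8.2 kcal/mol too large.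

Set side by side, the barrier in electronic energy above the reactant at its lowest located minimum at ωB97M-V/def2-TZVP//B3LYP-D3(BJ)/def2-SVP in the gas phase of the loss of carbon dioxide path lies 1.8 kcal/mol below that of the loss of a ketene path, and the loss of carbon dioxide path is favoured over the loss of a ketene path, of the paths computed. Between the two ends of each path, the reaction energy in electronic energy between the separate, relaxed molecules of the two sides at ωB97M-V/def2-TZVP//B3LYP-D3(BJ)/def2-SVP in the gas phase on the loss of a ketene path, 30.4 kcal/mol, is higher than that on the loss of carbon dioxide path, 1.6 kcal/mol.

What has happened to the breaking bonds by the time each path reaches its transition state? By bond order is meant the Wiberg bond order in the IAO basis, at B3LYP-D3(BJ)/def2-SVP. The bonds to watch on the loss of carbon dioxide path are C7-C8 and O9-C6. C7-C8 stands at 41% of its change in bond order at the transition state of the loss of carbon dioxide path, and O9-C6 stands at 80% of its change in bond order. Put in terms of the two labels, at the transition state of the loss of carbon dioxide path, O9-C6 is further along than C7-C8. For the pair, the two breaking bonds have made 60% of their change in bond order on average at the transition state of the loss of carbon dioxide path, and the transition state of the loss of carbon dioxide path is late.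

The bonds to watch on the loss of a ketene path are C7-C6 and C8-O9. C7-C6 stands at 30% of its change in bond order at the transition state of the loss of a ketene path, and C8-O9 stands at 86% of its change in bond order. In terms of these labels, C8-O9 is further along than C7-C6 at the transition state of the loss of a ketene path. For this pair, the two breaking bonds have made 58% of their change in bond order on average at the transition state of the loss of a ketene path, and the transition state of the loss of a ketene path is central.

Taking the two saddle points side by side, the mean share of their change in bond order that the two breaking bonds have made at the transition state of the loss of a ketene path, 58%, and that at the transition state of the loss of carbon dioxide path, 60%, are about the same. Another measure sets them apart: the synchronicity at the transition state of the loss of carbon dioxide path, 0.67, is larger than that at the transition state of the loss of a ketene path, 0.51. One other pair of barriers comes from the level of the geometries: the barrier in electronic energy above the reactant at its lowest located minimum at B3LYP-D3(BJ)/def2-SVP in the gas phase on the loss of a ketene path, 51.5 kcal/mol, is higher than that on the loss of carbon dioxide path, 47.2 kcal/mol.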